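`FC(F)(F)/[N:8]=[CH:9]/[C:7]1=[C:4]([CH3:3])CCC1>>FC(F)(F)[NH:8]/[CH:9]=[C:7]1/CCC[C:4]1=[CH2:3]`

`C1CC(/[N:8]=[CH:9]/[C:7]2=[C:4]([CH3:3])CCC2)C1>>C1CC([NH:8]/[CH:9]=[C:7]2/CCC[C:4]2=[CH2:3])C1`

As drawn, from left to right, either reaction is a [1,5] sigmatropic shift of hydrogen from a methyl group, cis to the imine carbon and facing the lone pair of nitrogen, to the nitrogen of a 1-azadiene, giving a dienamine.

Common to both: a five-membered carbocycle with one double bond in the ring. The two alkene carbons are C4 and C7. C4 carries the methyl carbon C3, and H3 is the hydrogen on C3 that moves. C7 carries the imine carbon C9, which is double-bonded to N8. In both members the H3-N8 bond forms and the H3-C3 bond breaks. Along the carbon chain, C3-C4 rises to a double bond and C7-C9 rises to a double bond. C4-C7 drops to a single bond and C9-N8 drops to a single bond.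

The one change is the group on N8, which sits directly on an atom that gains a bond. In the trifluoromethyl member, N8 is bonded to a carbon bearing three fluorines. In the cyclobutyl member, N8 is bonded to a ring carbon of the cyclobutyl group. Each product has C3 as a methylene end on C4, C9 double-bonded to C7, and an N-H nitrogen bonded to C9 and to the group.

One set of geometries, from the gas phase, serves both media; which barrier is the lower is said only for gaps over 1.0 kcal/mol; the numbers compared are electronic energies at B3LYP-D3(BJ)/def2-SVP; both members' barriers are counted from the reactant at its lowest located minimum.

In the gas phase the calculation gives 30.2 kcal/mol for the trifluoromethyl member and 29.4 kcal/mol for the cyclobutyl member; at 0.8 kcal/mol apart the two are too close to call.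

The trifluoromethyl member comes to a barrier of 32.2 kcal/mol in a conductor-like polarizable continuum model of acetonitrile, the cyclobutyl member to one of 30.6 kcal/mol, a gap of 1.6 kcal/mol with the cyclobutyl member as the lower.

With the change of medium the trifluoromethyl member's barrier moves by +2.0 kcal/mol and the cyclobutyl member's by +1.2 kcal/mol; the gap between the two, counted as the cyclobutyl member's barrier less the trifluoromethyl member's, changes from -0.8 kcal/mol to -1.6 kcal/mol, by 0.8 kcal/mol.

For the 188 pairs counted in this class, which 146 reactions make up, the sizes of the moves have these medians: 0.5 kcal/mol for a barrier, 0.4 kcal/mol for a gap; for eight of ten gaps the move is 0.9 kcal/mol or less; of the 106 pairs whose gap is called in the gas phase, the order in the conductor-like model of acetonitrile is the same in 99, the reverse in none and too close to call in 7; this pair is among those counted.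

When a further pair of the class is taken up, the gap in the conductor-like model of acetonitrile is estimated as the gap in the gas phase, plus or minus 0.9 kcal/mol in eight cases of ten; a single barrier moves further, though by less than twice as much: 0.5 kcal/mol in the median against 0.4 kcal/mol; these numbers leave aside how near the continuum model comes to the truth.

Worked on this pair: a move of 0.8 kcal/mol, within the allowance of 0.9 kcal/mol; in the gas phase the two are too close to call; in the conductor-like model of acetonitrile the cyclobutyl member has the lower barrier.

How often such an estimate holds was counted on some computed cases of the class; for further cases it may hold less often.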